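`O[C@@H:5]1CN=C[O:4][CH2:2]1`

Three bonds to sort out. C5-H2 forms, C2-H2 breaks, C5-C2 breaks. That is the whole job as drawn, apart from C2-O4 rising to a double bond.

I start from `O[C@@H]1CN=COC1`, labelled `O[C@@H:5]1CN=C[O:4][CH2:2]1`. It is a six-membered ring. C2 is a ring methylene carbon, bonded to O4 on one side and to C5 on the other. C5 carries the hydroxyl group. H2 sits on C2.

Now I move the atoms. H2 leaves C2 and lands on the neighbouring carbon C5. The ring bond C5-C2 breaks in the same step, so the ring opens. The result is the chain `[CH-]=[O+]/C=N\CCO`, labelled `O[CH2:5]C/N=C\[O+:4]=[CH-:2]`. C2 ends as a terminal carbon with a formal negative charge, attached only to O4 and one hydrogen. O4 is drawn with a formal positive charge. The bond C2-O4 rises to a double bond in the drawing. C5 has become a plain methylene next to the hydroxyl group.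

What does the saddle point look like? C2, C5 and H2 form a three-membered ring there. O4 lies outside that ring, and so does its changing bond to C2.

Before any energy I fix the convention: the level is B3LYP-D3(BJ)/def2-SVP in the gas phase and the energies are given in electronic energy, unless something else is named; a barrier is counted from the minimum at the reactant end of the path.

The open questions are these. How high is the barrier at the level of the geometries? What do the other levels give as single points? How far does each differ from the first?

For this ring opening, the barrier in electronic energy above the minimum at the reactant end of the path in the gas phase, always with the saddle point and the minima on both sides as optimised at B3LYP-D3(BJ)/def2-SVP, comes to 90.1 kcal/mol at B3LYP-D3(BJ)/def2-SVP, 90.6 kcal/mol at B3LYP/def2-SVP and 93.8 kcal/mol at M06-2X/def2-TZVP.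

Next, the energy of the chain relative to the ring. At the geometry's own level I find a reaction energy of 79.4 kcal/mol in electronic energy between the minima at the two ends of the path at B3LYP-D3(BJ)/def2-SVP in the gas phase. The next level yields a reaction energy of 78.1 kcal/mol in electronic energy between the minima at the two ends of the path at B3LYP/def2-SVP//B3LYP-D3(BJ)/def2-SVP in the gas phase. The third has a reaction energy of 81.5 kcal/mol in electronic energy between the minima at the two ends of the path at M06-2X/def2-TZVP//B3LYP-D3(BJ)/def2-SVP in the gas phase.

Now the shifts in the barrier, same order of levels. To begin, set against B3LYP-D3(BJ)/def2-SVP, B3LYP/def2-SVP//B3LYP-D3(BJ)/def2-SVP moves the barrier, counted from the minimum at the reactant end of the path, by 0.5 kcal/mol, which counts as about the same, both in electronic energy in the gas phase. Then, set against B3LYP-D3(BJ)/def2-SVP, M06-2X/def2-TZVP//B3LYP-D3(BJ)/def2-SVP raises the barrier, counted from the minimum at the reactant end of the path, by 3.7 kcal/mol, both in electronic energy in the gas phase.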